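Student: Here is my reaction, `F[C:6]Cl.Fc1ccc([SiH3:8])cc1>>Fc1ccc([SiH2:8][C@H:6](F)Cl)cc1`: how high is its barrier, and where on the path does the transition state lie?

Tutor: Let us begin at the reactant end, with the two molecules as drawn. One of them is `F[C:6]Cl`. Its carbon, C6, carries one fluorine and one chlorine, and those are the only two atoms bonded to it. The other is `Fc1ccc([SiH3:8])cc1`. Its silicon, Si8, is bonded to three hydrogens and to a six-membered ring of carbon atoms, and that ring carries a fluorine at the carbon opposite the silicon. One of the three hydrogens is H8, the atom we shall watch. Now read the right-hand side, `Fc1ccc([SiH2:8][C@H:6](F)Cl)cc1`. There C6 holds four atoms: the fluorine, the chlorine, the former H8 and Si8. The silicon has four neighbours on both sides of the arrow: the ring, two hydrogens and H8 on the left; the ring, two hydrogens and C6 on the right. Reading the two sides against each other, C6-Si8 forms, C6-H8 forms and Si8-H8 breaks. The ring and the two halogens keep their connections as drawn.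

The step drawn here, read from left to right, is an insertion of a singlet carbene into the Si-H bond of a hydrosilane.

We shall walk along the path from the reactant end and take your questions as we reach them. Two conventions hold for all that comes. The setting, unless another is named: electronic energy, B3LYP-D3(BJ)/def2-SVP, the gas phase, with a barrier measured from the complex of the two partners. Bond orders are Wiberg bond orders in the IAO basis and charges are IAO charges. The path has a single stage.

Keep your eye on C6, Si8 and H8 in the calculation: once 4% of the stretch of the path in which the bonds change lies behind, the electronic energy at B3LYP-D3(BJ)/def2-SVP in the gas phase has come to 3.6 kcal/mol above the complex of the two partners; C6-Si8 measures 2.91 Å (bond order 0.08), C6-H8 measures 2.45 Å (0.04), Si8-H8 measures 1.50 Å (0.90).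

Now your second question: where does the transition state lie? The transition state is reached at 65% of the stretch of the path in which the bonds change.

And what do C6-Si8, C6-H8 and Si8-H8 look like at that place? Once 65% of the stretch of the path in which the bonds change lies behind, the electronic energy at B3LYP-D3(BJ)/def2-SVP in the gas phase has come to 7.9 kcal/mol above the complex of the two partners; C6-Si8 measures 2.19 Å (bond order 0.42), C6-H8 measures 1.83 Å (0.29), Si8-H8 measures 1.56 Å (0.63).

How high is the barrier you asked about? The calculation gives a barrier of 7.9 kcal/mol above the complex of the two partners, in electronic energy at B3LYP-D3(BJ)/def2-SVP in the gas phase. Beside it stands a barrier of 7.9 kcal/mol above the complex of the two partners, in electronic energy at ωB97M-V/def2-TZVP//B3LYP-D3(BJ)/def2-SVP in the gas phase.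

Is this transition state early or late? Early or late is judged here by the bond orders: on average the three forming and breaking bonds have come 38% of their way at the transition state (early under 40%, late over 60%), which makes it early; the place on the way, in per cent of the stretch, is a second measure.

Then look once more at C6, Si8 and H8: once 99% of the stretch of the path in which the bonds change lies behind, the electronic energy at B3LYP-D3(BJ)/def2-SVP in the gas phase has come to 27.9 kcal/mol below the complex of the two partners; C6-Si8 measures 1.96 Å (bond order 0.79), C6-H8 measures 1.12 Å (0.90), Si8-H8 measures 2.05 Å (0.04).

The path goes on beyond the point at 99% of that stretch: the energy there is still 37.6 kcal/mol above the minimum at the product end of the path. The step as a whole has a reaction energy of -65.5 kcal/mol between the minima at the two ends of the path, in electronic energy at B3LYP-D3(BJ)/def2-SVP in the gas phase.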